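What changes between which atoms when this nitrone meets this imine, and how far does the barrier of the step depend on the calculation behind it?

Let us take the drawing and read off what sits at the reacting atoms: `C1CC1[N+:7](=[CH2:1])[O-:3].COC[N:2]=[CH2:8]>>COC[N:2]1[CH2:1][N:7](C2CC2)[O:3][CH2:8]1`.

The step drawn here, read from left to right, is a 1,3-dipolar cycloaddition of a nitrone to an imine.

Start with the nitrone, `[CH2:1]=[N+:7]([O-:3])C1CC1`. Its nitrogen, N7, carries a formal positive charge and three substituents: a cyclopropyl ring, a ring of three carbons joined to N7 through one of them; O3, which carries a formal negative charge; and C1, a methylene end joined to N7 by a double bond. C1 bears two hydrogens and no other group.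

Now the imine, `[CH2:8]=[N:2]COC`. N2 is joined to C8 by a double bond, and C8 is a methylene end as well, with two hydrogens. N2 carries the methoxymethyl group: a methylene bound to N2, then an ether oxygen, then a methyl group. That ether oxygen takes no part in the bonds that change.

Two bonds form: C1-N2, a new bond from the methylene end of the nitrone to the nitrogen of the imine, and O3-C8, a new bond from the oxygen of the nitrone to the carbon of the imine. C1-N7 drops to a single bond, and N2-C8 drops to a single bond.

What is new in the product, `COC[N:2]1[CH2:8][O:3][N:7](C2CC2)[CH2:1]1`, is a saturated ring of five atoms. In it C1 stands between two nitrogens and C8 between a nitrogen and an oxygen, and N7 and O3 carry no formal charge.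

Barriers from the separated molecules, in electronic energy, in the gas phase, on geometries optimised at B3LYP-D3(BJ)/def2-SVP. This step's barrier is 4.4 kcal/mol at B3LYP-D3(BJ)/def2-SVP and 8.4 kcal/mol at ωB97M-V/def2-TZVP: it moves by +4.0 kcal/mol. Over 56 steps of the class, computed alike, that change has a median of +3.3 kcal/mol; its middle eight tenths run from +2.1 kcal/mol to +4.5 kcal/mol: this step lies inside that span. In eight of ten or more of these steps the class's median, added to the barrier at B3LYP-D3(BJ)/def2-SVP, gave the barrier at ωB97M-V/def2-TZVP to within 1.2 kcal/mol: on a next step of the class computed alike allow for that much. On this step itself 4.4 kcal/mol with the median added gives 7.7 kcal/mol, 0.7 kcal/mol from the 8.4 kcal/mol at ωB97M-V/def2-TZVP: within that allowance; without the median added the miss is 4.0 kcal/mol; this step is itself among the 56 steps counted.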